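Let us start with what the two paths share. We draw the one starting structure on the board, `CO[C@H]1C(=O)C=C1[N+](=O)[O-]`, and number its reacting atoms: `CO[C@H:8]1[C:7](=O)[CH:2]=[C:1]1[N+](=O)[O-]`. The ring has four atoms. C8 carries the methoxy group and a hydrogen, C7 is the ketone carbon, C2 carries a hydrogen, and C1 carries the nitro group, with a double bond drawn between C1 and C2. Both paths begin from this structure, and both make the same set of changes, which we can write out in full: `CO[C@H:8]1[C:7](=O)[CH:2]=[C:1]1[N+](=O)[O-]>>CO/[CH:8]=[C:1](\[N+](=O)[O-])[CH:2]=[C:7]=O`. C7-C8 breaks and the ring opens. C1-C8 rises to a double bond, C7-C2 rises to a double bond, and C2-C1 drops to a single bond. The oxygen stays on C7, and that end of the chain is now a ketene.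

Now the fork. All of that is common ground, and the paths part at the new double bond C1-C8. One path ends in the Z-alkene `CO/[CH:8]=[C:1](/[CH:2]=[C:7]=O)[N+](=O)[O-]`, the other in the E-alkene `CO/[CH:8]=[C:1](\[CH:2]=[C:7]=O)[N+](=O)[O-]`. We have the same atoms, the same connections and the same broken bond. What separates the two products is the arrangement about C1-C8, with the methoxy group on C8 and, on C1, the nitro group and the ketene arm.

One convention goes in the corner of the board: bond orders are Wiberg bond orders in the IAO basis, at B3LYP-D3(BJ)/def2-SVP. Then we can write up our questions. How far has C7-C8 come at each transition state? How high is each barrier from the shared starting structure? And what can we say about the two transition states when we set them next to each other?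

We take the Z-alkene path and stop at its saddle point, where we look at the breaking ring bond: C7-C8 has made 53% of its change in bond order at the Z-alkene transition state. We make the same stop on the other path: C7-C8 has made 52% of its change in bond order at the E-alkene transition state.

Next we need heights, and both paths count them from the same structure. We write the second convention on the board: energies are given in electronic energy at ωB97M-V/def2-TZVP//B3LYP-D3(BJ)/def2-SVP in the gas phase, unless something else is named, and a barrier is counted from the reactant at its lowest located minimum. With that in place, we can put the two barriers side by side: going from the E-alkene path to the Z-alkene path lowers the barrier in electronic energy above the reactant at its lowest located minimum at ωB97M-V/def2-TZVP//B3LYP-D3(BJ)/def2-SVP in the gas phase by 9.7 kcal/mol, from 31.4 kcal/mol to 21.7 kcal/mol. For the two paths on our board, the Z-alkene path is favoured over the E-alkene path, of the paths computed.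

Now we turn to the transition states themselves. Laid next to each other, the share of its change in bond order that C7-C8 has made at the E-alkene transition state, 52%, and that at the Z-alkene transition state, 53%, are about the same. Where do the two saddle points stand along their paths? In the calculation, the transition state is central in both paths.

What about the two products, each relaxed on its own? Here the reaction energy in electronic energy between the separate, relaxed molecules of the two sides at ωB97M-V/def2-TZVP//B3LYP-D3(BJ)/def2-SVP in the gas phase on the Z-alkene path, -7.3 kcal/mol, is higher than that on the E-alkene path, -14.7 kcal/mol.

One line remains for the board, the same pair of barriers from the geometry calculation: the barrier in electronic energy above the reactant at its lowest located minimum at B3LYP-D3(BJ)/def2-SVP in the gas phase on the Z-alkene path, 16.2 kcal/mol, is lower than that on the E-alkene path, 26.3 kcal/mol.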